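Let us start with what the drawing gives us. Here is the bromo member: `C[C:3](Br)=[CH2:2].Fc1cc(F)cc([C:6](=[O:10])[O:1][OH:8])c1>>C[C@:3]1(Br)[CH2:2][O:8]1.Fc1cc(F)cc([C:6]([OH:10])=[O:1])c1`. On the alkene, `[CH2:2]=[C:3](C)Br`, C3 carries a methyl group and a bromine atom, and C2 is a methylene end. The peracid, `[O:10]=[C:6]([O:1][OH:8])c1cc(F)cc(F)c1`, offers O8, which carries H8 and is bonded to O1. Reading across the arrow, C2-O8 and C3-O8 form, O8-O1 and O8-H8 break, and H8-O10 forms. On the alkene side, C2-C3 drops to a single bond, and on the acid side, O1-C6 rises to a double bond and C6-O10 drops to a single bond.

Now we make the one change. In the methyl member the alkene is `[CH2:2]=[C:3](C)C`, with a second methyl group where the bromine stood. The peracid stays as it is. The varied group sits directly on C3, an atom that gains a bond.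

What should that do? The forecaster reasoned that the peracid acts as the electrophile and the alkene as the nucleophile. It reasoned that two methyl groups on C3 would make the alkene electron-rich. It reasoned that bromine would remove a donor and withdraw charge inductively. The alkene should then be less nucleophilic, and the forecaster thought a transition state with positive charge on the alkene carbons would suffer. The forecaster expected the methyl member to have the lower barrier, and it guessed a figure for the gap.

The setting, unless another is named: electronic energy, ωB97M-V/def2-TZVP//B3LYP-D3(BJ)/def2-SVP, the gas phase, with a barrier measured from the separated molecules. The blind forecast that the methyl member would have the lower barrier holds: the barrier in electronic energy above the separated molecules at ωB97M-V/def2-TZVP//B3LYP-D3(BJ)/def2-SVP in the gas phase for the methyl member, 18.8 kcal/mol, is lower than that for the bromo member, 24.4 kcal/mol. As for the size of the gap, the blind forecast of 4.0 kcal/mol for the gap by which the methyl member would lie below the other, both barriers taken in electronic energy above the separated molecules at ωB97M-V/def2-TZVP//B3LYP-D3(BJ)/def2-SVP in the gas phase, came out 1.6 kcal/mol too small, which counts as a hit. Read from the methyl member to the bromo member, the barrier in electronic energy above the separated molecules at ωB97M-V/def2-TZVP//B3LYP-D3(BJ)/def2-SVP in the gas phase of the bromo member lies 5.6 kcal/mol above that of the methyl member.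

We now set the two saddle points side by side. By bond order is meant the Wiberg bond order in the IAO basis, at B3LYP-D3(BJ)/def2-SVP. At the carbon that carries the change we ask about C3-O8. C3-O8 at the transition state of the bromo member, 2.26 Å, is longer than that bond at the transition state of the methyl member, 2.15 Å. The methylene end comes next, and there C2-O8 at the transition state of the bromo member, 1.93 Å, is shorter than that bond at the transition state of the methyl member, 2.09 Å. The share of its change in bond order that C2-O8 has made at the transition state of the bromo member, 44%, is larger than that at the transition state of the methyl member, 33%. At the transition state of the bromo member, C2-O8 is further along than C3-O8, and C3-O8 at the transition state of the methyl member, 2.15 Å, is longer than C2-O8, 2.09 Å.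

Now the link between the two oxygens, O8-O1. O8-O1 at the transition state of the bromo member, 1.85 Å, is longer than that bond at the transition state of the methyl member, 1.81 Å. The proton is the remaining question, with O8-H8 and H8-O10 to look at. The two members are about the same in the H8-O10 distance, the O8-H8 distance, the share of its change in bond order that C3-O8 has made, the share of its change in bond order that H8-O10 has made, the share of its change in bond order that O8-H8 has made and the share of its change in bond order that O8-O1 has made, all at the transition state. In each member we set O8-O1 beside H8-O10. At the transition state of the bromo member, H8-O10 is less advanced than O8-O1, and at the transition state of the methyl member, O8-O1 is further along than H8-O10. The transition state is early in both members.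

Where does the step end? The reaction energy in electronic energy between the separate, relaxed molecules of the two sides at ωB97M-V/def2-TZVP//B3LYP-D3(BJ)/def2-SVP in the gas phase for the methyl member, -52.4 kcal/mol, is lower than that for the bromo member, -51.3 kcal/mol. Beside these stands a second pair of barriers, and the barrier in electronic energy above the separated molecules at B3LYP-D3(BJ)/def2-SVP in the gas phase for the bromo member, 12.8 kcal/mol, is higher than that for the methyl member, 8.6 kcal/mol.

Does the barrier go along with the C2-O8 distance at the transition state?

In this pair the lower barrier in electronic energy above the separated molecules at ωB97M-V/def2-TZVP//B3LYP-D3(BJ)/def2-SVP in the gas phase goes with the longer C2-O8 distance at the transition state.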